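`COC(=O)[C:8]([C@@H](OC(=O)c1ccccc1)c1ccccc1)=[CH2:2].F[C:9](F)F`

Notes to self. The bonds at stake are C2-C9 and C2-C8, labels as in the drawn reaction: `COC(=O)[C:8]([C@@H](OC(=O)c1ccccc1)c1ccccc1)=[CH2:2].F[C:9](F)F>>COC(=O)[C:8]([C@@H](OC(=O)c1ccccc1)c1ccccc1)[CH2:2][C:9](F)(F)F`. C2-C9 forms, and it is the one bond drawn as new. Nothing breaks as drawn. C2-C8 drops to a single bond. The step is an addition of a carbon radical to the methylene carbon of an alkene that bears a carbonyl group.

Now the neighbours. C2 is the methylene carbon and carries two hydrogens. C8 carries the methyl ester group and a stereogenic carbon, and that carbon bears a benzoate oxygen, a phenyl ring and one hydrogen. C9 bears three fluorines and is the radical carbon of the trifluoromethyl radical. On the right-hand side the radical carbon is C8, next to the ester carbonyl.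

Open questions for the substrate and its partner: how close are C2 and C9 at the transition state? How much stretch does C2-C8 show there? What is the barrier, and where does the step finish?

The optimised saddle point shows C2-C9 of length 2.41 Å in the transition structure, and the product has a C2-C9 separation of 1.52 Å in the path's last minimum. For C2-C8, the reactant has a C2-C8 distance of 1.33 Å at the reactant end of the path, the saddle point has C2-C8 at 1.34 Å at the transition state, and the product has C2-C8 measuring 1.49 Å at the path's end.

Now the energies. For these, values are gas-phase electronic energy, counted from the complex of both partners. Energies and coordinates were computed with OrbMol v2 (a neural network potential). The climb comes out as a barrier of 2.1 kcal/mol. For the step as a whole, the computation gives a reaction energy that comes to -40.7 kcal/mol between the path's two minima. The start is one located arrangement of the partners, in one conformer, which need not be the lowest. The potential imitates ωB97M-V with def2-TZVPD.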